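Look at the structures as drawn: `CC(C)O[C:6](=[CH2:4])[CH2:7][S@@:1](C)=[O:8]>>CC(C)O[C:6]([CH2:4][O:8][S:1]C)=[CH2:7]`. What sits on the reacting atoms? C6 carries the isopropoxy group through its oxygen, and it is double-bonded to the terminal methylene C4. Its other neighbour is the methylene C7, which is joined to S1. That sulfur bears a methyl group and the oxygen O8. Which bonds must change? C4-O8 forms and C7-S1 breaks. In the same step C6-C7 rises to a double bond, C4-C6 drops to a single bond and S1-O8 drops to a single bond. At the transition state the reacting atoms form a ring of five atoms: S1, O8, C4, C6 and C7. The step drawn here, read from left to right, is a [2,3]-sigmatropic rearrangement of an allylic sulfoxide or selenoxide (the Mislow-Evans type).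

How high should you put the barrier from the structures alone? The forecaster reasoned that the sulfoxide oxygen was only a modestly nucleophilic partner. It reasoned that the carbon-sulfur bond was weak and long. The forecaster expected the isopropoxy group to raise the electron density on C4 and to help oxygen bond there, but it was probably mistaken about the help, since an electron-rich carbon is a poorer partner for a nucleophilic oxygen. It reasoned that the group should also stabilize positive character developing at C6, a mistaken premise, since an allyl unit carries such charge on its ends and not on its middle carbon. It expected a barrier somewhat lowered by that group.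

And the energy of the product? The forecaster argued that the reactant's strong sulfur-oxygen bond would be lost. It reasoned that the new carbon-oxygen bond and a weak oxygen-sulfur single bond would only partly repay that loss. The product should therefore lie above the reactant.

Now the calculation. Fix the terms of the count: unless something else is named, an energy here is an electronic energy at ωB97M-V/def2-TZVP on geometries from B3LYP-D3(BJ)/def2-SVP in the gas phase, and a barrier is counted from the reactant at its lowest located minimum. The calculation finds a barrier of 33.0 kcal/mol in electronic energy above the reactant at its lowest located minimum at ωB97M-V/def2-TZVP//B3LYP-D3(BJ)/def2-SVP in the gas phase. The blind forecast of 22.0 kcal/mol for the barrier in electronic energy above the reactant at its lowest located minimum at ωB97M-V/def2-TZVP//B3LYP-D3(BJ)/def2-SVP in the gas phase came out 11.0 kcal/mol too low.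

From where do you count? The minimum at the reactant end of the path is a starting point of its own. Counted from it, the same saddle point carries a barrier of 32.2 kcal/mol in electronic energy above the minimum at the reactant end of the path at ωB97M-V/def2-TZVP//B3LYP-D3(BJ)/def2-SVP in the gas phase.

What happens if you keep the geometries and change the level? With the saddle point and the minima on both sides kept as optimised at B3LYP-D3(BJ)/def2-SVP, the barrier in electronic energy above the reactant at its lowest located minimum in the gas phase comes to 17.4 kcal/mol at B3LYP-D3(BJ)/def2-SVP, 19.7 kcal/mol at B3LYP-D3(BJ)/6-31G(d), 25.3 kcal/mol at B3LYP-D3(BJ)/def2-TZVP, 27.2 kcal/mol at M06-2X/6-311+G(d,p) and 33.0 kcal/mol at ωB97M-V/def2-TZVP. Now set each one against the level of the geometries. In electronic energy in the gas phase, the change from B3LYP-D3(BJ)/def2-SVP to B3LYP-D3(BJ)/6-31G(d)//B3LYP-D3(BJ)/def2-SVP raises the barrier, counted from the reactant at its lowest located minimum, by 2.3 kcal/mol. Then, in electronic energy in the gas phase, the change from B3LYP-D3(BJ)/def2-SVP to B3LYP-D3(BJ)/def2-TZVP//B3LYP-D3(BJ)/def2-SVP raises the barrier, counted from the reactant at its lowest located minimum, by 7.9 kcal/mol. Finally, in electronic energy in the gas phase, the change from B3LYP-D3(BJ)/def2-SVP to M06-2X/6-311+G(d,p)//B3LYP-D3(BJ)/def2-SVP raises the barrier, counted from the reactant at its lowest located minimum, by 9.8 kcal/mol.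

Where does the step lead? The path ends with a 4.2 kcal/mol reaction energy in electronic energy between the minima at the two ends of the path at ωB97M-V/def2-TZVP//B3LYP-D3(BJ)/def2-SVP in the gas phase. Those minima also show a -7.1 kcal/mol reaction energy in electronic energy between the minima at the two ends of the path at B3LYP-D3(BJ)/def2-SVP in the gas phase. The separate molecules have a 2.4 kcal/mol reaction energy in electronic energy between the separate, relaxed molecules of the two sides at ωB97M-V/def2-TZVP//B3LYP-D3(BJ)/def2-SVP in the gas phase. The blind forecast of 6.0 kcal/mol for the reaction energy in electronic energy between the separate, relaxed molecules of the two sides at ωB97M-V/def2-TZVP//B3LYP-D3(BJ)/def2-SVP in the gas phase came out 3.6 kcal/mol too high.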